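Start with what sits on the reacting atoms. In `[N-:9]=[N+:5]=[CH:6]c1ccccc1` the carbon C6 carries a phenyl ring and one hydrogen, and it is joined through N5 to the terminal nitrogen N9. In `[CH2:8]=[CH:3]SC` the alkene carbon C3 bears the methylthio group, while C8 is a plain methylene end. The product `CS[C@H:3]1[CH2:8][C@@H:6](c2ccccc2)[N:5]=[N:9]1` is a ring of five atoms. C6-C8 forms and N9-C3 forms, so the phenyl-bearing carbon ends up next to the ring methylene and the sulfur-bearing carbon ends up on nitrogen. C6-N5 drops to a single bond and C8-C3 drops to a single bond in the same step.

How high should the climb be? The forecaster reasoned that the phenyl group spreads out the electrons of the diazo unit and should make it somewhat sluggish compared with the unsubstituted parent. It thought the sulfur group would help the alkene only a little. On the energy of reaction, the forecaster argued that two pi bonds would be traded for two sigma bonds, which should release a lot of energy. It expected some of this to be given back through the lost conjugation of the phenyl ring with the diazo unit and through the cost of closing the ring.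

One convention is needed before any number: energies are given in electronic energy at ωB97M-V/def2-TZVP//B3LYP-D3(BJ)/def2-SVP in the gas phase, unless something else is named, and a barrier is counted from the separated molecules. For this saddle point the calculation gives a 14.8 kcal/mol barrier in electronic energy above the separated molecules at ωB97M-V/def2-TZVP//B3LYP-D3(BJ)/def2-SVP in the gas phase. On the climb: the blind forecast of 15.0 kcal/mol for the barrier in electronic energy above the separated molecules at ωB97M-V/def2-TZVP//B3LYP-D3(BJ)/def2-SVP in the gas phase came out 0.2 kcal/mol too high, which counts as a hit. On the other side of the hill: the blind forecast of -34.0 kcal/mol for the reaction energy in electronic energy between the separate, relaxed molecules of the two sides at ωB97M-V/def2-TZVP//B3LYP-D3(BJ)/def2-SVP in the gas phase came out 2.6 kcal/mol too high.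

That figure is only one way of quoting the same saddle point. Taking the kinds of energy in turn, the calculation finds that going from electronic energy to electronic energy with zero-point energy raises the barrier by 1.6 kcal/mol. For the next kind, going from electronic energy to enthalpy moves the barrier by 0.9 kcal/mol, which counts as about the same. The free energy is a different matter, and here going from electronic energy to free energy (harmonic, 1 atm) raises the barrier by 14.6 kcal/mol. With the soft vibrations handled the other way, the calculation gives a 30.0 kcal/mol barrier in free energy (low modes after Grimme, 1 atm) above the separated molecules at ωB97M-V/def2-TZVP//B3LYP-D3(BJ)/def2-SVP in the gas phase.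

The last choice is the standard state. For dissolved species the standard state of a free energy is a concentration of one mole per litre for each species, in place of a gas at one atmosphere. Quoted that way, the calculation gives a 28.1 kcal/mol barrier in free energy (low modes after Grimme, 1 M) above the separated molecules at ωB97M-V/def2-TZVP//B3LYP-D3(BJ)/def2-SVP in the gas phase.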